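As drawn, the reactant `C1N[C@H:5]1[C:8](=[O:4])[NH2:3]` is a three-membered ring of two carbons and one nitrogen that carries a primary amide. The ring carbon C5 bears the hydrogen H5 and is bonded to the amide carbon C8; C8 in turn holds the oxygen O4 and the nitrogen N3, and H3 is one of the hydrogens on N3. The products are `[H][H]` and `[H]/[N:3]=[C:8]1\[O:4][C@:5]12CN2`. Four bonds change in the drawing. C5-H5 breaks, N3-H3 breaks, H3-H5 forms, and O4-C5 forms. The new carbon-oxygen bond closes a second three-membered ring, made of C5, C8 and O4, so that C5 becomes the atom shared by both small rings. In the drawn product C8-O4 drops to a single bond and N3-C8 rises to a double bond. The reacting atoms form a ring of six atoms at the transition state.

What would one expect from these structures alone? The forecaster reasoned that the two hydrogens must meet in a cramped cyclic arrangement. It reasoned that a product with a second small ring on C5 should cost much energy to make. The forecaster argued that the amide would also give up its stabilisation as N3 loses its hydrogen. On these points the forecaster expected a very high barrier, and it expected a transition state that would look like the products. As to sequence, the forecaster pictured the hydrogen molecule as essentially made while H5 and H3 detach. It thought that C5 would only afterwards be captured by O4, so that the path should pass through one transition state in two recognisable parts.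

Two conventions are needed to follow the path: barriers are counted from the minimum at the reactant end of the path; unless something else is named they are given in electronic energy, in the gas phase, at B3LYP-D3(BJ)/def2-SVP, and by bond order is meant the Wiberg bond order in the IAO basis, by charge the IAO charge.

At the start of the stretch the matter of interest is where the two hydrogens stand relative to each other and to their parent atoms. The calculation gives that 2% into the stretch of the path in which the bonds change, the electronic energy at B3LYP-D3(BJ)/def2-SVP in the gas phase stands at 48.9 kcal/mol above the minimum at the reactant end of the path; H3-H5 is 1.39 Å long (bond order 0.06), O4-C5 is 2.28 Å long (0.06), C5-H5 is 1.37 Å long (0.80), N3-H3 is 1.08 Å long (0.81).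

Where does the top of the path lie? According to the calculation, the transition state lies at 22% of the stretch of the path in which the bonds change. The climb comes out as a 98.3 kcal/mol barrier in electronic energy above the minimum at the reactant end of the path at B3LYP-D3(BJ)/def2-SVP in the gas phase. A single-point energy on the same geometry gives a 103.6 kcal/mol barrier in electronic energy above the minimum at the reactant end of the path at ωB97M-V/def2-TZVP//B3LYP-D3(BJ)/def2-SVP in the gas phase. On the height, the blind forecast of 102.0 kcal/mol for the barrier in electronic energy above the minimum at the reactant end of the path at B3LYP-D3(BJ)/def2-SVP in the gas phase came out 3.7 kcal/mol too high.

The next thing to look at is the state of the oxygen and C5 once the summit has been passed, set beside that of the hydrogen pair. The calculation gives that 25% into the stretch of the path in which the bonds change, the electronic energy at B3LYP-D3(BJ)/def2-SVP in the gas phase stands at 97.7 kcal/mol above the minimum at the reactant end of the path; H3-H5 is 0.82 Å long (bond order 0.77), O4-C5 is 2.19 Å long (0.24), C5-H5 is 2.02 Å long (0.10), N3-H3 is 1.76 Å long (0.13).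

Do the bonds change as one group or in sequence? For the three bonds that involve hydrogen the calculation finds that along the path C5-H5 and N3-H3 change together, and along the path N3-H3 and H3-H5 change together. The ring closure is located by a separate marker: H3-H5 is half changed at 16% of the stretch of the path in which the bonds change, whereas O4-C5 is half changed at 74% of that stretch. On the sequence, the blind forecast that H3-H5 would change before O4-C5 along the path holds: along the path O4-C5 lags behind H3-H5. On the character of the transition state, the forecast that the transition state would be late holds: judged by how far the bond changes have come, the transition state is late. On the form of the path as a whole, the forecast that the path would run in two stages holds: the path runs in two stages through a single transition state, with no minimum between them.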